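`O=[C:5]=[CH:3]Br.N#Cc1cccc([CH:6]=[O:2])c1>>N#Cc1cccc([C@@H:6]2[C@@H:3](Br)[C:5](=O)[O:2]2)c1`

`O=[C:5]=[CH:3]F.N#Cc1cccc([CH:6]=[O:2])c1>>N#Cc1cccc([C@@H:6]2[C@@H:3](F)[C:5](=O)[O:2]2)c1`

The two reactions drawn here belong to one class: read from left to right, each is a [2+2] cycloaddition of a ketene with a carbonyl compound to a beta-lactone.

One atom separates the two drawings: the bromo member has bromine on C3 of the ketene, and the fluoro member has fluorine there. That halogen is the one group changed, and every other atom is shared by both reactions. In each ketene, C5 is the central carbon, double-bonded to its own oxygen and to C3, and C3 also carries one hydrogen. The partner in both members is the same aromatic aldehyde, with C6 as the aldehyde carbon and O2 as its oxygen. A cyano group stands on the benzene ring, meta to the aldehyde group and away from the reacting atoms. Two bonds form in each reaction: C3-C6 joins the halogen-bearing ketene carbon to the aldehyde carbon, and C5-O2 joins the central ketene carbon to the aldehyde oxygen. C3-C5 drops to a single bond, and C6-O2 drops to a single bond. The changed group thus sits directly on a reacting atom, at one end of the new C3-C6 bond. Each product has a four-membered ring of three carbons and one oxygen, with the cyanophenyl group on one ring carbon and the halogen on the neighbouring one.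

The barriers are told in electronic energy, in the gas phase; no lower barrier is named where the two lie within 1.0 kcal/mol; one set of geometries, from B3LYP-D3(BJ)/def2-SVP, serves both levels; both members' barriers are counted from the separated molecules.

At B3LYP-D3(BJ)/def2-SVP, the bromo member has a barrier of 11.9 kcal/mol and the fluoro member one of 6.3 kcal/mol, a gap of 5.6 kcal/mol with the fluoro member as the lower.

The barriers at ωB97M-V/def2-TZVP are 18.6 kcal/mol for the bromo member and 11.7 kcal/mol for the fluoro member, a gap of 6.9 kcal/mol with the fluoro member as the lower.

Set against B3LYP-D3(BJ)/def2-SVP, ωB97M-V/def2-TZVP moves the bromo member's barrier by +6.7 kcal/mol and the fluoro member's by +5.4 kcal/mol; the gap between the two, counted as the fluoro member's barrier less the bromo member's, changes from -5.6 kcal/mol to -6.9 kcal/mol, by 1.3 kcal/mol.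

Over 461 counted pairs, made of 357 reactions of this class, 4.7 kcal/mol is the median size of a barrier's move and 0.7 kcal/mol that of a gap's; eight of ten gaps move by 1.5 kcal/mol or less; 338 of the pairs have a gap that is called at B3LYP-D3(BJ)/def2-SVP: at ωB97M-V/def2-TZVP the order is kept in 306 of these, turned round in 4 and too close to call in 28; this pair is among those counted.

Should a further pair of this class come up, what the gap is at B3LYP-D3(BJ)/def2-SVP serves as the estimate at ωB97M-V/def2-TZVP, and 1.5 kcal/mol is what eight of ten keep within; the barriers themselves move at least twice as far: 4.7 kcal/mol in the median against 0.7 kcal/mol; how true either level is lies outside these numbers.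

This pair's own move of the gap, 1.3 kcal/mol, lies within the 1.5 kcal/mol of eight in ten; the fluoro member has the lower barrier at B3LYP-D3(BJ)/def2-SVP and at ωB97M-V/def2-TZVP alike: the order holds.

How often such an estimate holds was counted on some computed cases of the class; for further cases it may hold less often.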